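What can be read off the drawing, before any number is asked for? The starting structure is `CO[C@@H:2]1[C:9](=O)[CH:7]=[C:5]1C(F)F`. Its ring has four members, all of them carbon. C2 carries the methoxy group and a hydrogen. C9 next to it is the carbonyl carbon, C7 carries a hydrogen, and C5 carries the difluoromethyl group and is joined to C7 by the ring double bond.

Which bonds have to change? The whole step is `CO[C@@H:2]1[C:9](=O)[CH:7]=[C:5]1C(F)F>>CO/[CH:2]=[C:5](\C(F)F)[CH:7]=[C:9]=O`. The one bond that breaks is C9-C2, so the ring opens. In the same step C5-C2 rises to a double bond, C7-C5 drops to a single bond and C9-C7 rises to a double bond, which leaves C9 as the ketene carbon.

Where, then, is the fork? Both paths share every one of these changes, and they differ in the new alkene alone. The Z-alkene path ends at `CO/[CH:2]=[C:5](/[CH:7]=[C:9]=O)C(F)F`, where the methoxy group stands trans to C7. The E-alkene path ends at `CO/[CH:2]=[C:5](\[CH:7]=[C:9]=O)C(F)F`, where the methoxy group stands cis to C7.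

The forecaster reasoned that the ring would open in a conrotatory sense. It reasoned that the methoxy group would turn away from the ketene chain on the Z-alkene path and toward it on the E-alkene path. The forecaster thought that oxygen lone pairs turned inward would meet the filled, partly broken sigma bond in a destabilising overlap. Turned outward, they should mix favourably with the growing pi system. An inward methoxy group would also press against the ketene fragment. The forecaster judged that the cis placing of methoxy and difluoromethyl on the outward path would count for less. The forecaster expected that the Z-alkene path would have the lower barrier, and it guessed a definite size for the gap.

What follows is electronic energy at ωB97M-V/def2-TZVP on geometries from B3LYP-D3(BJ)/def2-SVP in the gas phase wherever nothing else is named, with each barrier counted from the reactant at its lowest located minimum. The blind forecast that the Z-alkene path would have the lower barrier holds: the barrier in electronic energy above the reactant at its lowest located minimum at ωB97M-V/def2-TZVP//B3LYP-D3(BJ)/def2-SVP in the gas phase on the E-alkene path, 38.0 kcal/mol, is higher than that on the Z-alkene path, 25.2 kcal/mol. On the size of the gap, the blind forecast of 8.0 kcal/mol for the gap by which the Z-alkene path would lie below the other, both barriers taken in electronic energy above the reactant at its lowest located minimum at ωB97M-V/def2-TZVP//B3LYP-D3(BJ)/def2-SVP in the gas phase, came out 4.8 kcal/mol too small. Stated as a plain difference, the barrier in electronic energy above the reactant at its lowest located minimum at ωB97M-V/def2-TZVP//B3LYP-D3(BJ)/def2-SVP in the gas phase of the Z-alkene path lies 12.8 kcal/mol below that of the E-alkene path, and the Z-alkene path is favoured over the E-alkene path, of the paths computed.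

A sceptic asks next whether this split depends on the functional. What about the functional behind the geometries? The barrier in electronic energy above the reactant at its lowest located minimum at B3LYP-D3(BJ)/def2-SVP in the gas phase on the E-alkene path, 34.8 kcal/mol, is higher than that on the Z-alkene path, 21.5 kcal/mol.

Do the two products differ as well? The reaction energy in electronic energy between the separate, relaxed molecules of the two sides at ωB97M-V/def2-TZVP//B3LYP-D3(BJ)/def2-SVP in the gas phase on the E-alkene path, -7.9 kcal/mol, is lower than that on the Z-alkene path, -5.1 kcal/mol.

What, then, do the two saddle points look like? The measures need defining here: the charges are IAO charges and the bond orders are of Wiberg's kind, in the IAO basis, at B3LYP-D3(BJ)/def2-SVP. How far along the path does each saddle point stand? The transition state is central in both paths.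

What charge does the carbonyl carbon carry there? The charge on C9 at the Z-alkene transition state, 0.36 e, is more negative than that at the E-alkene transition state, 0.42 e. And the other end of the breaking bond? The charge on C2 at the E-alkene transition state, -0.02 e, and that at the Z-alkene transition state, -0.01 e, are about the same.

The breaking bond itself remains to be measured. C9-C2 at the E-alkene transition state, 2.12 Å, is longer than that bond at the Z-alkene transition state, 2.06 Å.

Does the distance at the transition state go along with the barrier?

In this pair the lower barrier in electronic energy above the reactant at its lowest located minimum at ωB97M-V/def2-TZVP//B3LYP-D3(BJ)/def2-SVP in the gas phase goes with the shorter C9-C2 distance at the transition state.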